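The bonds that break in `CC(C)O[C@@H]1C[C@H:1]2[CH:6]=[N:5][C@:3]1(C)[N:7]=[N:8]2>>CC(C)O[C@@H]1C[CH:1]=[CH:6][N:5]=[C:3]1C.[N:8]#[N:7]` are C3-N7 and N8-C1. No two atoms that start out unbonded end up bonded.

The step drawn here, read from left to right, is a retro-Diels-Alder loss of dinitrogen from the bicyclic adduct of an azine and an alkene.

Now the reactant, `CC(C)O[C@@H]1C[C@H:1]2[CH:6]=[N:5][C@:3]1(C)[N:7]=[N:8]2`, piece by piece. It is a bicycle with C1 and C3 as its bridgeheads, and three bridges of two atoms each link them. One bridge is N8 and N7, drawn with a double bond between them, with N8 on C1 and N7 on C3. The second is C6 and N5, also doubly bonded, with C6 on C1 and N5 on C3. The third has no double bond: a methylene sits on C1, and next to it a ring carbon carries an isopropoxy group and is bonded to C3. Any two bridges plus the two bridgeheads make a six-membered ring, so the cage holds three such rings.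

What do the carbons that lose the nitrogen bridge carry? C3 has a methyl group and no hydrogen; its four neighbours are N7, N5, the methyl carbon and the ring carbon with the isopropoxy group. C1 has one hydrogen, and its other neighbours are N8, C6 and the methylene. The isopropoxy group therefore stands on a carbon directly bonded to C3, while C1 has the methylene between itself and that carbon. C6 has one hydrogen and N5 has none. N7 and N8 carry no substituent at all.

Taking the N7-N8 bridge out leaves `C[C:3]1=[N:5][CH:6]=[CH:1]C[C@H]1OC(C)C` and `[N:8]#[N:7]`. The ring of the first product has six atoms, one of them nitrogen. Going round it from N5: C3 with its methyl group, the carbon with the isopropoxy group, the methylene, C1, C6, and back to N5. In that ring C3-N5 rises to a double bond, C1-C6 rises to a double bond, and C6-N5 drops to a single bond. N7-N8 rises to a triple bond in the departing dinitrogen. The methylene and the isopropoxy carbon keep their substituents as drawn. C1 and C3 are drawn with a defined configuration in the reactant; in the product neither is a stereocentre, and the isopropoxy carbon remains one.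

How far a bond has come means the share that it has made of its change in Wiberg bond order between the path's two ends; energies are electronic, at B3LYP-D3(BJ)/def2-SVP, in the gas phase, counted from the minimum at the reactant end of the path. The barrier comes to 6.5 kcal/mol, the reaction energy to -34.9 kcal/mol. The saddle point in numbers: C3-N7 1.80 Å (bond order 0.58) and N8-C1 1.84 Å (bond order 0.57). 38%: so far, on the mean, the two breaking bonds have come at the saddle point; over 376 steps of the class, computed alike, the median is 39%, and the middle eight tenths run from 36% to 42%: this step lies inside that span. These steps split at their median reaction energy, -35.3 kcal/mol: the more downhill half has its saddle points at a median of 38%, the other half at 39%: within a point of each other: in this class the two halves do not part; this step is of the less downhill half. Three classes computed alike, in the order of their median reaction energies, each with that median and with the median of how far the bonds have come at its saddle points: this step's own class, 376 steps: -35.3 kcal/mol, 39%; 71 steps of the kind a 1,3-dipolar cycloaddition of a diazo compound to a carbonyl group: -10.6 kcal/mol, 42%; 49 steps of the kind a 1,5-shift of a silyl group between the two oxygens of a silyl enol ether of a 1,3-dicarbonyl compound: +0.7 kcal/mol, 50%. In this step's class the bonds have come within 3 points of the class's median in eight of ten or more of the steps: so much to allow for on a next step of the class.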